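Which bonds change in `CC(C)/[CH:5]=[S+:3]/[O-:2].NC(=O)[CH:7]=[CH2:4]>>CC(C)[C@H:5]1[S:3][O:2][CH2:4][C@H:7]1C(N)=O`, and how high is the barrier of this step?

Start with the bonds. Two have to be made: C5-C7 and O2-C4. Two drawn double bonds give way to them: C5-S3 drops to a single bond and C7-C4 drops to a single bond.

Now read the reactants one at a time. Take the sulfur partner, `CC(C)/[CH:5]=[S+:3]/[O-:2]`. C5 carries one hydrogen and an isopropyl group and is double-bonded to S3. S3 carries a formal plus charge and is joined by a single bond to O2, which carries a formal minus charge. That makes a chain of three atoms, and its two ends, C5 and O2, are the atoms that take up the new bonds.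

Then the amide partner, `NC(=O)[CH:7]=[CH2:4]`. C4 is a methylene end, C7 carries one hydrogen and the amide group, and a double bond joins the two. These are the two atoms that receive C5 and O2: C5 pairs with C7, and O2 pairs with C4. Both new bonds form in the same step. The transition state of this step is endo, with the amide carbonyl group s-trans to the C7-C4 double bond, and at it the reacting atoms form a ring of five atoms.

In the product, `CC(C)[C@H:5]1[S:3][O:2][CH2:4][C@H:7]1C(N)=O`, the ring runs C5, S3, O2, C4, C7 and back to C5. S3 and O2 stay bonded to each other and carry no formal charges as drawn. C5 and C7 are drawn as stereocentres.

The height of the barrier is what the calculation supplies.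

No structure was relaxed in a solvent: each number there rests on single points at the gas-phase geometries and is set against the gas phase; energies are electronic, at B3LYP-D3(BJ)/def2-SVP, the barrier counted from the complex of the two partners; 0.5 kcal/mol or less counts as about the same.

The calculation gives this step a barrier of 14.7 kcal/mol in the gas phase.

In acetonitrile the conductor-like model lowers the barrier by 0.6 kcal/mol and SMD lowers it by 1.1 kcal/mol.

The isopropyl group on C5 and the amide group on C7 keep all their bonds as drawn.

In toluene the conductor-like model lowers the barrier by 0.3 kcal/mol and SMD lowers it by 0.6 kcal/mol: the first counts as about the same as in the gas phase.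

Acetonitrile and toluene leave the barrier about where the other does, 0.3 kcal/mol apart, both in the conductor-like model.

By charge is meant the IAO charge.

The labelled atoms are C5 and S3 of one double bond, O2 on S3, and C7 and C4 of the other double bond; at them C5-C7 and O2-C4 form, C5-S3 drops to a single bond and C7-C4 drops to a single bond.

Signs aside, the labelled atoms bear 0.53 e less charge at the transition state than at the reactant end of the path.

Of every 100 steps computed alike whose labelled atoms bear over 0.10 e less charge, signs aside, at the transition state, acetonitrile in the conductor-like model lowers the barrier in 31, leaves it about the same in 36 and raises it in 33: this step is one of the 31 with the lower barrier; in SMD acetonitrile lowers this step's barrier. A basis as small as def2-SVP describes oxidised sulfur poorly. On the same geometries the more reliable ωB97M-V/def2-TZVP gives this step a gas-phase barrier of 22.3 kcal/mol.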